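`C/[N+:2]([CH2-:6])=[CH:1]\C#N.CC(=O)[C:7](C)=[CH2:5]`

Start with the bonds. C1-C5 forms. C6-C7 forms. No bond of the drawn structures breaks. That is the whole job as drawn, and I hold on to it.

Now the two molecules. One is `C/[N+:2]([CH2-:6])=[CH:1]\C#N`. N2 carries the formal positive charge and a methyl group. C6 is a methylene end with the formal negative charge. C1 sits on the other side of N2 and bears the cyano group. So C1, N2 and C6 make a chain of three atoms with two carbon ends.

The other is `CC(=O)[C:7](C)=[CH2:5]`. C5 is the methylene end of its double bond. C7 is the inner carbon, and it bears a methyl group and the acetyl group.

I pair the ends. C1 goes to C5. C6 goes to C7. That closes a ring, and the product is `CC(=O)[C@:7]1(C)[CH2:6][N:2](C)[C@H:1](C#N)[CH2:5]1`. I count its ring as drawn: five atoms, one of them nitrogen. The cyano group and the acetyl group end up on ring carbons. The shape of the transition state in the calculation is endo, with the enone s-cis.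

What do I still have to find out? Where do the atoms stand at the start of the stretch in which the bonds change? Where on that stretch does the transition state lie? How high is the barrier? Do the bonds change in one go or in separate stages?

I need conventions before any number. For the energies: energies are given in electronic energy at B3LYP-D3(BJ)/def2-SVP in the gas phase, unless something else is named, and a barrier is counted from the complex of the two partners. For the bonding, the bond orders are of Wiberg's kind, in the IAO basis and the charges are IAO charges.

I go to the reactant end and look at the two carbon-carbon contacts. In the calculation, at 1% of the stretch of the path in which the bonds change the electronic energy at B3LYP-D3(BJ)/def2-SVP in the gas phase is 0.7 kcal/mol above the complex of the two partners, with C1-C5 at 2.62 Å (bond order 0.13), C6-C7 at 2.81 Å (0.07).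

Next I want the top of the profile. I keep my eyes on the same two contacts and on the energy. The computed path shows that at 27% of that stretch the energy is 2.0 kcal/mol, with C1-C5 at 2.29 Å (bond order 0.31), C6-C7 at 2.57 Å (0.18).

That point is the saddle point itself: the transition state lies at 27% of the stretch of the path in which the bonds change. And judged by how far the bond changes have come, the transition state is early.

Now the shape of the path. Is there any pause between the two closures? Along the path the bonds change in one stage.

Where does each new bond reach its midpoint? For one contact, C1-C5 is half changed at 43% of the stretch of the path in which the bonds change. For the other, C6-C7 is half changed at 60% of that stretch.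

Last, the height. The geometry's own level yields a barrier in electronic energy above the complex of the two partners at B3LYP-D3(BJ)/def2-SVP in the gas phase that comes to 2.0 kcal/mol. On the same geometries the second method returns a barrier in electronic energy above the complex of the two partners at ωB97M-V/def2-TZVP//B3LYP-D3(BJ)/def2-SVP in the gas phase that comes to 2.6 kcal/mol.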